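What could the forecaster see, and what not? It saw the drawn reactant `C=[C:6](O)[O:4]/[N:7]=C/N` and the drawn product `C=[C:6](O)/[N+:7](=C\N)[O-:4]`, the two bonds that change, and the method to be used. It saw no energy, no length and no bond order. From the drawings anyone can read the following. C6 carries a hydroxy group and a methylene end, and it is bonded to O4. O4 is bonded to N7, and that link is drawn on both sides of the arrow. N7 is doubly bonded to a carbon that bears an amino group. In the product the nitrogen has a formal positive charge and the oxygen a formal negative one. C6-O4 breaks and C6-N7 forms, so the carbon moves from one atom to its direct neighbour.

The forecaster pictured C6 bridging O4 and N7 at once at the transition state. It reasoned that the hydroxy group and the methylene end would let C6 carry positive character as the bond to oxygen stretches. It thought that the amino group would push electron density toward N7 and would make its lone pair ready to attack. The forecaster argued that both effects should ease the shift, but that the three-centre geometry would remain demanding and that the bond to be broken would be a strong one. The barrier it guessed was weighed between these two sides. For the geometry, the forecaster expected both partial bonds to be long, with the carbon roughly equidistant from the two heteroatoms. It judged that breaking and making would be about equally advanced, and it therefore expected a central transition state.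

What has to be known to test this? The geometry comes before anything else: where does C6 stand between its two partners at the saddle point? For reference, the optimised reactant minimum has C6-O4 at 1.38 Å at the reactant end of the path. On the oxygen side, the saddle point shows C6-O4 at 1.65 Å at the transition state. The forecast of 1.90 Å for C6-O4 is 0.25 Å longer than the calculated value. On the nitrogen side, the same structure has C6-N7 at 1.58 Å, and the finished bond is found with C6-N7 at 1.47 Å at the product end of the path. As to that distance, the blind forecast of 1.95 Å for C6-N7 at the transition state is 0.37 Å longer than the calculated value.

Lengths alone do not say how much bonding there is, and a second measure is needed. A word on definitions: the charges are IAO charges and the bond orders are of Wiberg's kind, in the IAO basis, at B3LYP-D3(BJ)/def2-SVP. By this measure the computed structure carries a C6-N7 bond order of 0.64 at the transition state and a C6-O4 bond order of 0.52. How far along is each bond on its own scale? For the forming bond, C6-N7 has made 68% of its change in bond order; for the breaking one, C6-O4 has made 51% of its change in bond order. The mean is the next thing to ask for: on average the two forming and breaking bonds stand at 59% of their change in bond order. Regarding the position of the saddle point, the blind forecast that the transition state would be central holds: this is a central transition state.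

Where does the charge go while the carbon moves? The oxygen is found as O4 with a charge of -0.26 e at the reactant end of the path and as O4 with a charge of -0.43 e at the transition state. The nitrogen appears as N7 with a charge of -0.20 e at the reactant end of the path and as N7 with a charge of -0.05 e at the transition state. The migrating carbon is C6, found as C6 with a charge of 0.40 e at the reactant end of the path and as C6 with a charge of 0.43 e at the transition state.

Only now does the question of height make sense, and it needs a convention: barriers are counted from the minimum at the reactant end of the path; unless something else is named they are given in electronic energy, in the gas phase, at ωB97M-V/def2-TZVP//B3LYP-D3(BJ)/def2-SVP. The two ends of the path are separated by an 11.2 kcal/mol reaction energy in electronic energy between the minima at the two ends of the path at ωB97M-V/def2-TZVP//B3LYP-D3(BJ)/def2-SVP in the gas phase. Does the height depend on the functional chosen? In answer, with the saddle point and the minima on both sides kept as optimised at B3LYP-D3(BJ)/def2-SVP, the barrier in electronic energy above the minimum at the reactant end of the path in the gas phase comes to 63.4 kcal/mol at B3LYP-D3(BJ)/def2-SVP, 62.6 kcal/mol at M06-2X/def2-TZVP and 62.5 kcal/mol at ωB97M-V/def2-TZVP. On the height of the climb, the blind forecast of 38.0 kcal/mol for the barrier in electronic energy above the minimum at the reactant end of the path at ωB97M-V/def2-TZVP//B3LYP-D3(BJ)/def2-SVP in the gas phase lies 24.5 kcal/mol under the calculated value.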